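Which bonds change in the step `CS[C:1](=[S:2])[O:3][c:7]1cccc(-c2ccoc2)c1>>CS[C:1]([S:2][c:7]1cccc(-c2ccoc2)c1)=[O:3]`, and what does the calculation give for it?

C1, the reacting carbon of the left-hand molecule, bears three groups: a methylthio group through its sulfur, S2 as a terminal sulfur with a double bond, and O3 through a single bond. O3 is the link to C7, a carbon of a benzene ring. As drawn, from left to right, this step is a 1,3 shift of an aryl group from oxygen to sulfur in O-aryl thiono compounds.

Both molecules are neutral, and they are isomers of each other. The benzene ring carries one further substituent, a five-membered furan ring, bonded through a furan carbon that has no bond to the furan oxygen. Both ring carbons next to C7 bear hydrogen. C7 and the furan-bearing ring carbon stand meta to each other, with one hydrogen-bearing ring carbon between them on the short way round.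

In the right-hand molecule, C1 is a carbonyl carbon: O3 is terminal and doubly bonded to it, while S2 is singly bonded to it and carries C7 as its second partner. C7 passes from O3 to S2. C7-S2 is the new bond, and C7-O3 is lost. O3-C1 rises to a double bond, and C1-S2 drops to a single bond.

The energies are electronic, in the gas phase; a reaction energy is the difference between the reactant and the product, each at its lowest located minimum; the geometries come from B3LYP-D3(BJ)/def2-SVP and stay the same at both levels. From M06-2X/def2-TZVP to ωB97M-V/def2-TZVP this step's reaction energy goes from -13.8 kcal/mol to -15.0 kcal/mol; the shift is -1.2 kcal/mol. Over 253 counted steps of this class, the median shift is -1.2 kcal/mol and eight of ten fall between -1.5 kcal/mol and -1.1 kcal/mol; this step is among those counted and lies inside that span. For a further step in this class, its reaction energy at M06-2X/def2-TZVP less 1.2 kcal/mol stands for the one at ωB97M-V/def2-TZVP, usually to within 0.3 kcal/mol, that span's farthest reach from its median; that margin is on the change of level alone. On this step -13.8 kcal/mol less 1.2 kcal/mol gives -15.0 kcal/mol, which is the value computed at ωB97M-V/def2-TZVP to the tenth; taken over unchanged, the value at M06-2X/def2-TZVP would lie 1.2 kcal/mol from the one at ωB97M-V/def2-TZVP.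

How often such an estimate holds was counted on some computed cases of the class; for further cases it may hold less often.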